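In `CC(=O)[N-:8]/[N+:9](C)=[N:2]/C.C=CC[CH:5]=[CH2:4]>>C=CC[C@@H:5]1[N:2](C)[N:9](C)[N:8](C(C)=O)[CH2:4]1`, the new bonds to make are N2-C5 and N8-C4, and the bonds to take down are N2-N9 and C5-C4. As drawn, from left to right, this step is a 1,3-dipolar cycloaddition of an azimine to an alkene.

Take the partners one at a time, the way I would read any ring construction on a page. The azimine is `CC(=O)[N-:8]/[N+:9](C)=[N:2]/C`, a chain of three nitrogens. N8, at one end, carries the formal negative charge and an acetyl group. N9, in the middle, carries the formal positive charge and a methyl group. N2, at the other end, carries a methyl group and is double-bonded to N9. The alkene partner is `C=CC[CH:5]=[CH2:4]`, a diene whose two carbon-carbon double bonds are kept apart by one methylene group. One of those double bonds reacts, and its two carbons are different. C4 is a bare terminal methylene with two hydrogens. C5 has one hydrogen and the side chain, which is the methylene link and the second double bond beyond it.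

Now pair up the ends. The reaction joins the two ends of the nitrogen chain across that one alkene. N2, the end with the methyl group, bonds to C5, the carbon with the side chain. N8, the end with the acetyl group, bonds to the bare methylene C4. In the same step N2-N9 drops to a single bond, and C5-C4 drops to a single bond.

The product is `C=CC[C@@H:5]1[N:2](C)[N:9](C)[N:8](C(C)=O)[CH2:4]1`, a five-membered ring of three nitrogens and two carbons, running N2, N9, N8, C4, C5 and back to N2. The formal charges of the azimine are gone as drawn, and all three nitrogens are neutral. Each nitrogen keeps its group: a methyl on N2, a methyl on N9, the acetyl on N8. C5 is now a stereocentre, drawn with one defined configuration, and it still bears the side chain, whose double bond comes through the step as drawn in the diene.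

The saddle point of this step has the endo shape. How far have N2-C5 and N8-C4 come at that saddle point?

At B3LYP-D3(BJ)/def2-SVP in the gas phase: electronic energies, counted from the complex of the two partners; a bond's progress is the share made of its change in Wiberg bond order between the path's two ends. The barrier comes to 15.4 kcal/mol, the reaction energy to -29.2 kcal/mol. The saddle point has N2-C5 at 2.18 Å (bond order 0.37) and N8-C4 at 2.08 Å (bond order 0.38). On the mean the two forming bonds have come 38% of their way at the saddle point; the 45 steps of its class computed alike show a median of 39%, eight of ten between 35% and 41%: this step lies inside that span. Halved at the median of their reaction energies, -26.9 kcal/mol, these steps show a median of 38% at the saddle points of the more downhill half and of 40% in the other half: in this class the bonds have come less far at the saddle points of the more downhill steps; this step is of the more downhill half. Its class beside two others computed alike, in the order of their median reaction energies; each gives that median and the median of how far the bonds have come at the saddle points: a 1,3-dipolar cycloaddition of a nitrile ylide to an alkene, 166 steps: -61.9 kcal/mol, 23%; this step's class, 45 steps: -26.9 kcal/mol, 39%; an azide-tetrazole ring closure, 382 steps: +0.9 kcal/mol, 36%. Eight of ten or more of the steps of this step's class keep within 4 points of its median; allow for as much on a next step of the class; less far the more downhill that next step is. At the more reliable ωB97M-V/def2-TZVP the median reaction energy for the 1,3-dipolar cycloaddition of a nitrile ylide to an alkene would be about -70 kcal/mol in place of -61.9 kcal/mol. At ωB97M-V/def2-TZVP the median reaction energy for the azide-tetrazole ring closure would be about -5 kcal/mol in place of +0.9 kcal/mol, so over half of the steps counted for it are downhill, not uphill.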